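`CC(C)C[C@@H:7](C(=O)N(C)N(C)C#N)[N:1]([CH3:3])[C:6]([c:2]1ccc(-c2noc(-c3cccs3)n2)c[cH:5]1)=[O:4]`

Methyl C3 and the methine carbon C7 sit on N1, while C6 carries O4 and reaches the benzene ring through C2. Here is the whole molecule: `CC(C)C[C@@H:7](C(=O)N(C)N(C)C#N)[N:1]([CH3:3])[C:6]([c:2]1ccc(-c2noc(-c3cccs3)n2)c[cH:5]1)=[O:4]`. C5 is a ring carbon bonded to C2, and I use it to follow the ring. At the far end of that ring I see an oxadiazole, and a thiophene hangs from the oxadiazole. C7 also holds an isobutyl arm and another carbonyl, which leads into a chain of methylated nitrogens ending in a cyano group.

The origin of both geometries and energies is a neural network potential named OrbMol v2. I start with what the drawing settles. No bond forms or breaks: this is a rotation around the carbon-nitrogen bond of a tertiary amide. C3 and C7 trade places: C3 is on the side of O4 in the form it leaves, C7 in the form it reaches.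

The drawing leaves me with questions. Which way do C3 and C7 travel around O4? Does C6-N1 stretch on the way? Does N1 stay in the plane of its neighbours, or does it fold? Does the benzene ring sit still while the amide turns? What does the passage cost, and do the two ends differ in energy?

I take the torsions first, with O4 as my landmark. The torsion angle O4-C6-N1-C7 goes from about 155° in the form it leaves to 53° in the transition structure and to about 0° in the form it reaches. At the transition state the torsion O4-C6-N1-C3 comes to -79°; it is about 5° in the form it leaves and about -160° in the form it reaches. At the saddle point both groups on N1 lean toward O4, one on each face of the carbonyl plane.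

Now I read the bonds around the carbonyl carbon. C6-N1 is 1.38 Å in the form it leaves, 1.45 Å at the transition state and 1.37 Å in the form it reaches. C6-O4 goes from 1.22 Å in the form it leaves to 1.20 Å in the transition structure and to 1.22 Å in the form it reaches. At the transition state C6-C2 stands at 1.49 Å; it is 1.50 Å in the form it leaves and 1.50 Å in the form it reaches. Then I look at N1 itself. The angle sum at N1 moves from 353° through about 340° in the transition state to 358°.

The benzene ring comes next, and I track it through C5. A turn about C6-C2 comes with the motion. The tilt about C6-C2, counted from flat, is about 75° in the form it leaves, about 10° at the saddle and about 35° in the form it reaches.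

The potential stands in for ωB97M-V in def2-TZVPD. With the shapes in hand, I turn to the energies. The measure is gas-phase electronic energy, from the starting minimum. The path passes through a saddle point 8.9 kcal/mol above the start. One initial conformer lies behind the barrier. End minus start is 0.1 kcal/mol, too little to call one the lower. Only one of the two paths over the top was calculated.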